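I begin at the reactant end of the path, with every atom bonded as drawn. The step reads `CC[B:8](CC)[CH2:4]/[CH:2]=[CH:3]/COC>>CC[B:8](CC)[C@@H:3](COC)[CH:2]=[CH2:4]`. The step drawn here, read from left to right, is a 1,3-borotropic shift of an allylboron compound.

I read the left side carefully. B8 carries three carbons: two belong to the ethyl groups, and C4, a methylene carbon, is the other. C4 is joined to C2. C2 is joined to C3 by the double bond. C3 bears the methoxymethyl group. So C4, C2 and C3 form a chain of three carbons, with B8 on C4.

Now the right side. B8 still carries both ethyl groups, and C3 still bears the methoxymethyl group. B8 now sits on C3, and C4 has become the methylene end of a terminal double bond. I commit to the list of changes. B8-C3 forms. B8-C4 breaks. C4-C2 rises to a double bond. C2-C3 drops to a single bond. The ether oxygen and both ethyl groups stay out of it. That leaves boron as the atom that moves, and the double bond as the part that shifts along the chain.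

I fix my terms here. The level is B3LYP-D3(BJ)/def2-SVP in the gas phase and the energies are given in electronic energy, unless something else is named; a barrier is counted from the minimum at the reactant end of the path. The bond orders are of Wiberg's kind, in the IAO basis.

I watch B8 now, with C3 on one side and C4 on the other. How far does B8 stand from each of them, and what does that position cost? At 25% of the stretch of the path in which the bonds change the electronic energy at B3LYP-D3(BJ)/def2-SVP in the gas phase is 6.5 kcal/mol above the minimum at the reactant end of the path, with B8-C3 at 2.49 Å (bond order 0.17), B8-C4 at 1.60 Å (0.91).

Next I want the top of the path. Where does the transition state lie? The transition state comes at 65% of the stretch of the path in which the bonds change. How high does it stand? The climb comes out as a barrier in electronic energy above the minimum at the reactant end of the path at B3LYP-D3(BJ)/def2-SVP in the gas phase that comes to 12.9 kcal/mol. Beside it stands a barrier in electronic energy above the minimum at the reactant end of the path at ωB97M-V/def2-TZVP//B3LYP-D3(BJ)/def2-SVP in the gas phase that comes to 10.3 kcal/mol.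

And in bond order, how far have B8-C3 and B8-C4 come at that saddle point? The two forming and breaking bonds have made 55% of their change in bond order at the transition state, on average: by that measure (under 40% early, over 60% late) it is central; where it lies on the way, in per cent of the stretch, is another measure. I note the outline of the path as well. The path runs in two stages through a single transition state, with no minimum between them.

I keep going past the saddle point, toward the product side, and I return to the same two boron bonds. Where do B8-C3 and B8-C4 stand now? At 99% of the stretch of the path in which the bonds change the electronic energy at B3LYP-D3(BJ)/def2-SVP in the gas phase is 6.0 kcal/mol above the minimum at the reactant end of the path, with B8-C3 at 1.59 Å (bond order 0.91), B8-C4 at 2.62 Å (0.14). At 99% of that stretch the path is not yet at its end: the energy there lies 2.9 kcal/mol above the minimum at the product end of the path. The calculation gives a reaction energy in electronic energy between the minima at the two ends of the path at B3LYP-D3(BJ)/def2-SVP in the gas phase that comes to 3.1 kcal/mol.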